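`CC[N:4]=[N+:2]=[N-:9].CC/[CH:1]=[CH:8]/C`

The single change between our two reactions sits on C1: the ethyl member, `CC[N:4]=[N+:2]=[N-:9].CC/[CH:1]=[CH:8]/C>>CC[N:4]1[N:2]=[N:9][C@@H:8](C)[C@@H:1]1CC`, carries an ethyl group there, and the nitro member, `CC[N:4]=[N+:2]=[N-:9].C/[CH:8]=[CH:1]/[N+](=O)[O-]>>CC[N:4]1[N:2]=[N:9][C@@H:8](C)[C@@H:1]1[N+](=O)[O-]`, carries a nitro group. The rest of the board is common to both. The molecule `CC[N:4]=[N+:2]=[N-:9]` brings N4, N2 and N9, with its own ethyl group on N4, and the alkene carbon C8 bears a methyl group in each member. Let us trace the drawn bonds. N4-C1 forms, N9-C8 forms, and the product ring holds five atoms: N4, N2, N9, C8 and C1. Our varied group stands directly on an atom that gains a bond.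

What does swapping a group on a reacting atom do to the height of the barrier? Does the charge on N4, the new neighbour of C1, answer to the swap, and does anything reach across to C8 and N9? How evenly do the two new bonds grow, and where does each step end?

Let us write our convention beside the drawings before we name any energy: the setting, unless another is named: electronic energy, ωB97M-V/def2-TZVP//B3LYP-D3(BJ)/def2-SVP, the gas phase; a barrier is measured from the separated molecules. On the barrier itself, from the nitro member to the ethyl member the barrier in electronic energy above the separated molecules at ωB97M-V/def2-TZVP//B3LYP-D3(BJ)/def2-SVP in the gas phase goes up by 3.4 kcal/mol, from 17.4 kcal/mol to 20.8 kcal/mol.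

Now we walk over to the two transition states. We need a word on what we read there: the bond orders are of Wiberg's kind, in the IAO basis and the charges are IAO charges, at B3LYP-D3(BJ)/def2-SVP. Where do the two members stand on the path? The transition state is early in both members, and the two members are about the same in the mean share of their change in bond order that the two forming bonds have made and the charge on C1, all at the transition state.

The varied group sits on C1, and the atom coming to bond with C1 is N4. We look there next. The charge on N4 at the transition state of the ethyl member, -0.22 e, is more negative than that at the transition state of the nitro member, -0.17 e. Across the ring, the other new bond joins N9 to C8. At its carbon end, the charge on C8 at the transition state of the ethyl member, -0.13 e, is more negative than that at the transition state of the nitro member, -0.10 e. At its nitrogen end, the calculation places -0.17 e on N9 at the transition state of the nitro member, beside -0.19 e on N9 at the transition state of the ethyl member.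

How evenly do the two new bonds change in each member? The synchronicity at the transition state of the nitro member, 0.86, is smaller than that at the transition state of the ethyl member, 0.93.

Now we follow each step down to its product. The reaction energy in electronic energy between the separate, relaxed molecules of the two sides at ωB97M-V/def2-TZVP//B3LYP-D3(BJ)/def2-SVP in the gas phase for the nitro member, -32.7 kcal/mol, and that for the ethyl member, -32.4 kcal/mol, are about the same.

One further pair of barriers belongs on the board: the barrier in electronic energy above the separated molecules at B3LYP-D3(BJ)/def2-SVP in the gas phase for the nitro member, 10.6 kcal/mol, is lower than that for the ethyl member, 14.4 kcal/mol.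

Does the charge on N4 go along with the barrier here?

In this pair the lower barrier in electronic energy above the separated molecules at ωB97M-V/def2-TZVP//B3LYP-D3(BJ)/def2-SVP in the gas phase goes with the less negative charge on N4 at the transition state.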